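`FC(F)[C:1]([O:8][CH2:5][CH:3]=[CH2:6])=[S:2]>>FC(F)[C:1](=[O:8])[S:2][CH2:6][CH:3]=[CH2:5]`

`CC(C)[C:1]([O:8][CH2:5][CH:3]=[CH2:6])=[S:2]>>CC(C)[C:1](=[O:8])[S:2][CH2:6][CH:3]=[CH2:5]`

The two reactions drawn here belong to one class: read from left to right, each is a [3,3] rearrangement of an O-allylic thiono compound to the S-allylic thiolo compound, drawn as one step.

Both reactions share the same six reacting atoms and the same changes among them. In the difluoromethyl member and the isopropyl member alike, C1 is a thiocarbonyl carbon: it is double-bonded to S2 and single-bonded to O8. O8 carries an allylic chain in which C5 is a methylene carbon, C3 a methine carbon and C6 the terminal methylene end, double-bonded to C3. The S2-C6 bond forms and the O8-C5 bond breaks in the same step; C1-O8 rises to a double bond, S2-C1 drops to a single bond, C5-C3 rises to a double bond and C3-C6 drops to a single bond. The one group that is changed is the group on C1: difluoromethyl in the difluoromethyl member, isopropyl in the isopropyl member. C1 itself neither forms nor breaks either of the two drawn bonds; it stands next to S2 and O8. Each product has C1 as a carbonyl carbon, double-bonded to O8 and single-bonded to S2, which bears the allylic chain through C6.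

All barriers here are electronic energies in the gas phase; the two barriers have the same kind of zero: the reactant at its lowest located minimum; both levels use one set of geometries, optimised at B3LYP-D3(BJ)/def2-SVP; two barriers that lie 1.0 kcal/mol or less apart count as too close to call. Each member's transition state is a chair; the boat paths are not compared here.

The difluoromethyl member comes to a barrier of 25.9 kcal/mol at B3LYP-D3(BJ)/def2-SVP, the isopropyl member to one of 30.1 kcal/mol; between the two lies a gap of 4.2 kcal/mol, the difluoromethyl member being the lower.

For the difluoromethyl member the barrier at ωB97M-V/def2-TZVP is 30.7 kcal/mol, for the isopropyl member it is 34.7 kcal/mol; between the two lies a gap of 4.0 kcal/mol, the difluoromethyl member being the lower.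

The difluoromethyl member's barrier moves by +4.8 kcal/mol from B3LYP-D3(BJ)/def2-SVP to ωB97M-V/def2-TZVP, the isopropyl member's by +4.6 kcal/mol; taken as the isopropyl member's barrier less the difluoromethyl member's, the gap is +4.2 kcal/mol at B3LYP-D3(BJ)/def2-SVP and +4.0 kcal/mol at ωB97M-V/def2-TZVP, a move of 0.2 kcal/mol.

With 143 pairs of 121 reactions of this class counted, the same change of level moves a barrier by 5.1 kcal/mol in the median and a pair's gap by 0.4 kcal/mol, sizes without sign; eight of ten gaps move by 0.8 kcal/mol or less; where the gap is called at B3LYP-D3(BJ)/def2-SVP, in 79 pairs, the order holds at ωB97M-V/def2-TZVP in 68, turns in none and is too close to call in 11; this pair is one of those counted.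

Should a further pair of this class come up, what the gap is at B3LYP-D3(BJ)/def2-SVP serves as the estimate at ωB97M-V/def2-TZVP, and eight of ten stay within 0.8 kcal/mol of that; a single barrier is another matter: its median move, 5.1 kcal/mol, is at least twice the gap's, 0.4 kcal/mol; how true either level is lies outside these numbers.

This pair's own move of the gap, 0.2 kcal/mol, lies within the 0.8 kcal/mol that covers eight cases of ten; and the order stands: the lower barrier is the difluoromethyl member's at B3LYP-D3(BJ)/def2-SVP and at ωB97M-V/def2-TZVP.

How often such an estimate holds was counted on some computed cases of the class; for further cases it may hold less often.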